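The ring to hold in my head has six atoms, and the 1,3-dioxolan-2-yl member draws it with labels that all eight members share: `Cl[B-:1](Cl)([CH2:7][CH:8]=[CH2:2])[N+:3](C1OCCO1)=[CH2:6]>>Cl[B:1](Cl)[N:3](C1OCCO1)[CH2:6][CH2:2][CH:8]=[CH2:7]`. Walk round it: B1, N3, C6, C2, C8, C7, and back to B1. In the reactant, N3-C6 and C2-C8 are drawn double, C8-C7 and C7-B1 are drawn single, and the open gap between C6 and C2 is where the new bond closes the ring. C2-C6 forms and C7-B1 breaks, in the same step. N3-C6 drops to a single bond, C2-C8 drops to a single bond, and C8-C7 rises to a double bond. B1 carries two chlorines in both structures, and it goes from four bonds and a formal minus charge to three bonds and no formal charge. N3 starts with a formal plus charge and ends with none.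

What differs sits on N3 alone: the group on that atom, attached to a ring atom and standing outside the ring. Compare the methyl reactant `C=CC[B-](Cl)(Cl)[N+](=C)C` with the tert-butyl reactant `C=CC[B-](Cl)(Cl)[N+](=C)C(C)(C)C`. Every group is joined through carbon, so sorting by what that carbon carries is the natural way to group them. In the methyl member it carries hydrogens alone. In the isobutyl, methoxymethyl and cyanomethyl members it carries one atom other than hydrogen: a carbon, an oxygen, and the carbon of a cyano group. In the isopropyl, dimethoxymethyl and 1,3-dioxolan-2-yl members it carries two such atoms: two carbons for isopropyl, two oxygens for the others, and in the 1,3-dioxolan-2-yl member those oxygens are tied back into a ring of five atoms. In the tert-butyl member it carries three carbons.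

Open questions, then. How high is the barrier from member to member? What else changes along with it?

Before any energy, the conventions: the level is ωB97M-V/def2-TZVP//B3LYP-D3(BJ)/def2-SVP in the gas phase, the energies are given in electronic energy and a barrier is counted from the reactant at its lowest located minimum, unless something else is named.

Start with the reaction energy, going through the sorting above. With hydrogens alone on the carbon at N3, the calculation has a reaction energy for the methyl member of -20.3 kcal/mol in electronic energy between the reactant and the product, each at its lowest located minimum at ωB97M-V/def2-TZVP//B3LYP-D3(BJ)/def2-SVP in the gas phase. One carbon there brings a reaction energy for the isobutyl member of -20.8 kcal/mol in electronic energy between the reactant and the product, each at its lowest located minimum at ωB97M-V/def2-TZVP//B3LYP-D3(BJ)/def2-SVP in the gas phase. One oxygen there goes with a reaction energy for the methoxymethyl member of -22.8 kcal/mol in electronic energy between the reactant and the product, each at its lowest located minimum at ωB97M-V/def2-TZVP//B3LYP-D3(BJ)/def2-SVP in the gas phase, and the cyano group's carbon with a reaction energy for the cyanomethyl member of -23.3 kcal/mol in electronic energy between the reactant and the product, each at its lowest located minimum at ωB97M-V/def2-TZVP//B3LYP-D3(BJ)/def2-SVP in the gas phase. For two carbons on it I note a reaction energy for the isopropyl member of -17.6 kcal/mol in electronic energy between the reactant and the product, each at its lowest located minimum at ωB97M-V/def2-TZVP//B3LYP-D3(BJ)/def2-SVP in the gas phase. Two oxygens on it appear in a reaction energy for the dimethoxymethyl member of -22.3 kcal/mol in electronic energy between the reactant and the product, each at its lowest located minimum at ωB97M-V/def2-TZVP//B3LYP-D3(BJ)/def2-SVP in the gas phase and a reaction energy for the 1,3-dioxolan-2-yl member of -23.8 kcal/mol in electronic energy between the reactant and the product, each at its lowest located minimum at ωB97M-V/def2-TZVP//B3LYP-D3(BJ)/def2-SVP in the gas phase. Three carbons on it, finally, come with a reaction energy for the tert-butyl member of -17.4 kcal/mol in electronic energy between the reactant and the product, each at its lowest located minimum at ωB97M-V/def2-TZVP//B3LYP-D3(BJ)/def2-SVP in the gas phase.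

What does the barrier do against these values? Across the series the barrier in electronic energy above the reactant at its lowest located minimum at ωB97M-V/def2-TZVP//B3LYP-D3(BJ)/def2-SVP in the gas phase goes up as the reaction energy in electronic energy between the reactant and the product, each at its lowest located minimum at ωB97M-V/def2-TZVP//B3LYP-D3(BJ)/def2-SVP in the gas phase goes up. A line through the 8 members gives the barrier in electronic energy above the reactant at its lowest located minimum at ωB97M-V/def2-TZVP//B3LYP-D3(BJ)/def2-SVP in the gas phase a slope of 0.8 kcal/mol per kcal/mol against the reaction energy in electronic energy between the reactant and the product, each at its lowest located minimum at ωB97M-V/def2-TZVP//B3LYP-D3(BJ)/def2-SVP in the gas phase, with r squared 0.87 and a scatter of 0.7 kcal/mol. A test of that line leaves one member out and asks where the others place it. A line against the reaction energy in electronic energy between the reactant and the product, each at its lowest located minimum at ωB97M-V/def2-TZVP//B3LYP-D3(BJ)/def2-SVP in the gas phase that was fitted without the tert-butyl member puts the barrier in electronic energy above the reactant at its lowest located minimum at ωB97M-V/def2-TZVP//B3LYP-D3(BJ)/def2-SVP in the gas phase of that member at 11.5 kcal/mol, which came out 1.0 kcal/mol too high.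

Now the barriers themselves, in pairs. The highest barriers in electronic energy above the reactant at its lowest located minimum at ωB97M-V/def2-TZVP//B3LYP-D3(BJ)/def2-SVP in the gas phase in the series are about the same: 11.5 kcal/mol for the isopropyl member and 10.5 kcal/mol for the tert-butyl member. Setting two neighbours of the sorting side by side, the barrier in electronic energy above the reactant at its lowest located minimum at ωB97M-V/def2-TZVP//B3LYP-D3(BJ)/def2-SVP in the gas phase for the methyl member, 9.2 kcal/mol, is higher than that for the methoxymethyl member, 7.9 kcal/mol. A second pairing crosses the sorting: the barrier in electronic energy above the reactant at its lowest located minimum at ωB97M-V/def2-TZVP//B3LYP-D3(BJ)/def2-SVP in the gas phase for the isobutyl member, 8.5 kcal/mol, is higher than that for the 1,3-dioxolan-2-yl member, 6.2 kcal/mol. Still open are a barrier for the cyanomethyl member of 6.9 kcal/mol in electronic energy above the reactant at its lowest located minimum at ωB97M-V/def2-TZVP//B3LYP-D3(BJ)/def2-SVP in the gas phase and a barrier for the dimethoxymethyl member of 5.9 kcal/mol in electronic energy above the reactant at its lowest located minimum at ωB97M-V/def2-TZVP//B3LYP-D3(BJ)/def2-SVP in the gas phase.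

On to the saddle point itself, with the bond measure defined: the charges are IAO charges and the bond orders are of Wiberg's kind, in the IAO basis, at B3LYP-D3(BJ)/def2-SVP. Where on the path does it stand? The transition state is early in all eight members. How far have C2-C6 and C7-B1 come in the tert-butyl member? On average the two forming and breaking bonds stand at 38% of their change in bond order at the transition state of the tert-butyl member. And which of the two has come further there? At the transition state of the tert-butyl member, C7-B1 is less advanced than C2-C6. The cyanomethyl member next: on average the two forming and breaking bonds stand at 27% of their change in bond order at the transition state of the cyanomethyl member. In that structure, C2-C6 is further along than C7-B1 at the transition state of the cyanomethyl member.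

Does the reaction energy go along with the barrier here?

Among the eight members, in every pair that differs in both, the lower barrier in electronic energy above the reactant at its lowest located minimum at ωB97M-V/def2-TZVP//B3LYP-D3(BJ)/def2-SVP in the gas phase goes with the lower reaction energy between the reactant and the product, each at its lowest located minimum; in two further pairs the barrier differs though the reaction energy does not.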